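`C[Si](C)(C)Oc1cc[c:7](-[c:5]2[n:4][o:1][c:2](=O)[o:6]2)cn1`

Let us look at what sits on the board. A five-membered ring runs C5, N4, O1, C2, O6, and C2 carries a carbonyl oxygen outside the ring. C5 bears a pyridine ring through C7, and that pyridine holds a trimethylsilyloxy group on the carbon next to the ring nitrogen. We write the step out: `C[Si](C)(C)Oc1cc[c:7](-[c:5]2[n:4][o:1][c:2](=O)[o:6]2)cn1>>C[Si](C)(C)Oc1cc[c:7]([N:4]=[C:5]=[O:6])cn1.O=[C:2]=[O:1]`. The step drawn here, read from left to right, is a loss of carbon dioxide from a dioxazolone to an isocyanate (the Lossen type). Reading the two sides, C7-N4 forms, and C7-C5, N4-O1 and C2-O6 break. C5-O6 rises to a double bond, and O1-C2 rises to a double bond.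

How high should the climb be? The forecaster pictured the weak nitrogen-oxygen bond opening with C7 in flight between C5 and N4. It reasoned that such rings would fragment only on heating. The forecaster expected the pyridyl group to shift readily because positive charge could spread out at C7.

And the energy of the whole step? The forecaster expected a strong release of energy because carbon dioxide would leave as an exceptionally stable molecule. It expected two strong cumulated double bonds at C5 and conjugation of N4 with the pyridine ring.

So that we all mean the same thing, unless something else is named, an energy here is an electronic energy at ωB97M-V/def2-TZVP on geometries from B3LYP-D3(BJ)/def2-SVP in the gas phase, and a barrier is counted from the reactant at its lowest located minimum. The calculation arrives at a barrier of 44.4 kcal/mol in electronic energy above the reactant at its lowest located minimum at ωB97M-V/def2-TZVP//B3LYP-D3(BJ)/def2-SVP in the gas phase. On the climb itself: the blind forecast of 33.0 kcal/mol for the barrier in electronic energy above the reactant at its lowest located minimum at ωB97M-V/def2-TZVP//B3LYP-D3(BJ)/def2-SVP in the gas phase came out 11.4 kcal/mol too low.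

Now we walk through the kinds of energy at this one saddle point. Next comes a barrier of 41.3 kcal/mol in electronic energy with zero-point energy above the reactant at its lowest located minimum at ωB97M-V/def2-TZVP//B3LYP-D3(BJ)/def2-SVP in the gas phase. Enthalpy gives a barrier of 42.0 kcal/mol in enthalpy above the reactant at its lowest located minimum at ωB97M-V/def2-TZVP//B3LYP-D3(BJ)/def2-SVP in the gas phase. Free energy brings us to a barrier of 40.1 kcal/mol in free energy (harmonic, 1 atm) above the reactant at its lowest located minimum at ωB97M-V/def2-TZVP//B3LYP-D3(BJ)/def2-SVP in the gas phase. With the low modes treated differently we write a barrier of 40.5 kcal/mol in free energy (low modes after Grimme, 1 atm) above the reactant at its lowest located minimum at ωB97M-V/def2-TZVP//B3LYP-D3(BJ)/def2-SVP in the gas phase.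

A standard state is the reference pressure or concentration to which a free energy refers, and for a dissolved species that reference is a fixed concentration of solute. On that footing we have a barrier of 40.1 kcal/mol in free energy (harmonic, 1 M) above the reactant at its lowest located minimum at ωB97M-V/def2-TZVP//B3LYP-D3(BJ)/def2-SVP in the gas phase.

Now we keep the geometries and change the method. The barrier in electronic energy above the reactant at its lowest located minimum in the gas phase, always with the saddle point and the minima on both sides as optimised at B3LYP-D3(BJ)/def2-SVP, comes to 41.3 kcal/mol at B3LYP-D3(BJ)/def2-SVP, 40.1 kcal/mol at B3LYP-D3(BJ)/6-31G(d), 49.2 kcal/mol at M06-2X/def2-TZVP, 45.2 kcal/mol at ωB97X-D/def2-TZVP and 44.4 kcal/mol at ωB97M-V/def2-TZVP. Counting from the geometry's own level, going from B3LYP-D3(BJ)/def2-SVP to M06-2X/def2-TZVP//B3LYP-D3(BJ)/def2-SVP, in electronic energy in the gas phase, raises the barrier, counted from the reactant at its lowest located minimum, by 7.9 kcal/mol.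

Last we bring in a surrounding medium. Here going from the gas phase to the SMD (solvation model based on density) continuum model of acetonitrile at B3LYP-D3(BJ)/def2-SVP, in electronic energy, moves the barrier, counted from the reactant at its lowest located minimum, by 0.9 kcal/mol, which counts as about the same, and going from the gas phase to the SMD (solvation model based on density) continuum model of toluene at B3LYP-D3(BJ)/def2-SVP, in electronic energy, moves the barrier, counted from the reactant at its lowest located minimum, by 0.4 kcal/mol, which counts as about the same.

Where does the step lead? We get a -39.6 kcal/mol reaction energy in electronic energy between the minima at the two ends of the path at ωB97M-V/def2-TZVP//B3LYP-D3(BJ)/def2-SVP in the gas phase. The blind forecast of -58.0 kcal/mol for the reaction energy in electronic energy between the separate, relaxed molecules of the two sides at ωB97M-V/def2-TZVP//B3LYP-D3(BJ)/def2-SVP in the gas phase came out 21.8 kcal/mol too low.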